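`C[C:5](=[N+:2]=[N-:9])/[C:8](N)=[CH:6]/O`

A: One bond has to be made, C6-N9, and none has to be broken. The starting molecule is `C[C:5](=[N+:2]=[N-:9])/[C:8](N)=[CH:6]/O`. It carries a diazo group on C5, with N2 bonded to C5 and N9 at the open end. Beside C5 stands C8 with its amino group, and C8 is doubly bonded to C6, which bears the hydroxyl group.

B: And the product?

A: `C[C:5]1=[C:8](N)[CH:6](O)[N:9]=[N:2]1`. A ring of five atoms as drawn: two nitrogens and three carbons.

B: Then go round the chain. What happens to the bonds between the two ends?

A: C6-N9 forms. C6-C8 drops to a single bond. C8-C5 rises to a double bond. C5-N2 drops to a single bond. The formal charges on N2 and N9 are gone in the product.

B: Four bonds on the list, then. My questions are these. How high is the barrier? Where along the bond changes does the transition state lie? Do the bonds change in one go or in separate stages? And how long is the new bond at the end?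

A: We need conventions to speak of any of that. For the energies, energies are given in electronic energy at B3LYP-D3(BJ)/def2-SVP in the gas phase, unless something else is named, and a barrier is counted from the minimum at the reactant end of the path. For the bonds, by bond order is meant the Wiberg bond order in the IAO basis, by charge the IAO charge.

B: Good. Start on the reactant side. The thing to look at is the gap between the hydroxyl-bearing carbon and the terminal nitrogen.

A: 26% into the stretch of the path in which the bonds change, the electronic energy at B3LYP-D3(BJ)/def2-SVP in the gas phase stands at 16.4 kcal/mol above the minimum at the reactant end of the path; C6-N9 is 2.42 Å long (bond order 0.26).

B: Now the top of the path. Where is it?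

A: In the calculation the transition state lies at 33% of the stretch of the path in which the bonds change. Also, judged by how far the bond changes have come, the transition state is early.

B: And its height?

A: The path has a 16.9 kcal/mol barrier in electronic energy above the minimum at the reactant end of the path at B3LYP-D3(BJ)/def2-SVP in the gas phase. A single-point energy on the same geometries yields a 19.7 kcal/mol barrier in electronic energy above the minimum at the reactant end of the path at ωB97M-V/def2-TZVP//B3LYP-D3(BJ)/def2-SVP in the gas phase.

B: Next the new bond itself. At which place on the path has it come to the midpoint of its change?

A: The bond orders show that C6-N9 is half changed at 47% of the stretch of the path in which the bonds change.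

B: That leaves the question of stages for the four bonds.

A: The computed path settles it: along the path the bonds change in one stage.

B: Then go to the product end. What I want to see there is the ring closed: the length of the carbon-nitrogen link, its bond order, and where the energy stands against the starting minimum.

A: 100% into the stretch of the path in which the bonds change, the electronic energy at B3LYP-D3(BJ)/def2-SVP in the gas phase stands at 7.2 kcal/mol below the minimum at the reactant end of the path; C6-N9 is 1.53 Å long (bond order 0.93).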